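Before any number is quoted, what do the drawn structures say? In `N#C[C:8]#[N+:6][O-:2]` a cyano group sits on C8, and C8 is joined through N6 to O2, with a formal positive charge on N6 and a negative one on O2. In `CC(=O)/[CH:3]=[CH:5]/C(F)(F)F` the alkene carbon C3 carries an acetyl group and C5 carries a trifluoromethyl group. The product `CC(=O)[C@H:3]1[O:2][N:6]=[C:8](C#N)[C@@H:5]1C(F)(F)F` holds a ring of five atoms. C8-C5 forms and O2-C3 forms, while C5-C3 drops to a single bond and C8-N6 drops from a triple to a double bond. At the saddle point the reacting atoms form a ring of five, with the acetyl carbonyl group s-cis to the reacting C5-C3 double bond.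

How high is the barrier of this step, and what has to be fixed before that question has one answer? A convention comes in at this point: unless something else is named, an energy here is an electronic energy at ωB97M-V/def2-TZVP on geometries from B3LYP-D3(BJ)/def2-SVP in the gas phase, and a barrier is counted from the separated molecules. Under it the saddle point stands at a barrier of 10.6 kcal/mol in electronic energy above the separated molecules at ωB97M-V/def2-TZVP//B3LYP-D3(BJ)/def2-SVP in the gas phase.

Is the bare electronic energy the whole matter? Zero-point energy is the vibrational energy that a molecule keeps even in its lowest vibrational state. With it included, the calculation finds a barrier of 10.7 kcal/mol in electronic energy with zero-point energy above the separated molecules at ωB97M-V/def2-TZVP//B3LYP-D3(BJ)/def2-SVP in the gas phase. What does the enthalpy do? Here, going from electronic energy to enthalpy at B3LYP-D3(BJ)/def2-SVP in the gas phase moves the barrier, counted from the separated molecules, by 0.4 kcal/mol, which counts as about the same. And the free energy? On that count, going from electronic energy to free energy (harmonic, 1 atm) at B3LYP-D3(BJ)/def2-SVP in the gas phase raises the barrier, counted from the separated molecules, by 11.5 kcal/mol. The same saddle point then has a barrier of 22.1 kcal/mol in free energy (harmonic, 1 atm) above the separated molecules at ωB97M-V/def2-TZVP//B3LYP-D3(BJ)/def2-SVP in the gas phase. Which standard state is meant? At the other one the result is a barrier of 20.2 kcal/mol in free energy (harmonic, 1 M) above the separated molecules at ωB97M-V/def2-TZVP//B3LYP-D3(BJ)/def2-SVP in the gas phase.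

What happens when the geometries are kept and only the level of theory is changed? Side by side, on the geometries optimised at B3LYP-D3(BJ)/def2-SVP, the saddle point's and those of the minima on both sides, the barrier in electronic energy above the separated molecules in the gas phase comes to 6.9 kcal/mol at B3LYP-D3(BJ)/def2-SVP, 5.1 kcal/mol at B3LYP-D3(BJ)/6-31G(d), 13.9 kcal/mol at M06-2X/def2-TZVP and 10.6 kcal/mol at ωB97M-V/def2-TZVP. Against the level of the geometry itself, set against B3LYP-D3(BJ)/def2-SVP, B3LYP-D3(BJ)/6-31G(d)//B3LYP-D3(BJ)/def2-SVP lowers the barrier, counted from the separated molecules, by 1.7 kcal/mol, both in electronic energy in the gas phase. In the other case, set against B3LYP-D3(BJ)/def2-SVP, M06-2X/def2-TZVP//B3LYP-D3(BJ)/def2-SVP raises the barrier, counted from the separated molecules, by 7.0 kcal/mol, both in electronic energy in the gas phase.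

One question on the free energy is still open: how are the low vibrational modes treated? With the alternative treatment the computed value is a barrier of 22.9 kcal/mol in free energy (low modes after Grimme, 1 atm) above the separated molecules at ωB97M-V/def2-TZVP//B3LYP-D3(BJ)/def2-SVP in the gas phase.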